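Reaction as drawn, `O=C1CC[N+:3](=[CH2:9])[N-:1]1.CC(=O)O[CH:4]=[CH2:7]>>CC(=O)O[C@@H:4]1[N:1]2C(=O)CC[N:3]2[CH2:9][CH2:7]1`: C4 carries the acetoxy group and one hydrogen, C7 beside it is a methylene end, C9 is a methylene end as well, N3 is bonded to a ring methylene, and N1 is bonded to the carbonyl carbon.

As drawn, from left to right, this step is a 1,3-dipolar cycloaddition of an azomethine imine to an alkene.

The azomethine imine is the left-hand molecule: a ring of five atoms made up of N1, N3, two methylene carbons and the carbonyl carbon. N3 bears the formal plus charge and is double-bonded to C9, which lies outside the ring; N1 bears the formal minus charge. The alkene is vinyl acetate, with its double bond between C7 and C4. Two bonds form: C9-C7 links the two methylene ends, and N1-C4 links the negatively charged nitrogen to the carbon bearing the acetoxy oxygen. C9-N3 drops to a single bond, and C7-C4 drops to a single bond. The product is drawn neutral, with a new ring of five atoms, N1, C4, C7, C9 and N3, sharing both nitrogens with the original ring. C4 is a stereocentre in the product, drawn with one configuration.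

Barriers are told in electronic energy, at B3LYP-D3(BJ)/def2-SVP; the geometries are those optimised in the gas phase, and a solvent model enters by single-point energies on them; every barrier is taken from the separated molecules. From the gas phase to a conductor-like polarizable continuum model of toluene this step's barrier goes from 3.9 kcal/mol to 6.7 kcal/mol, and the shift is +2.8 kcal/mol. With 222 steps of this class counted, the median of the shifts is +1.6 kcal/mol, and +0.8 kcal/mol to +2.6 kcal/mol is the span of eight in ten; this step belongs to those counted and lies above that span. For a further step that belongs to this class, add 1.6 kcal/mol to the value in the gas phase, and the result estimates that step's barrier in the conductor-like model of toluene; that estimate has a margin of 1.0 kcal/mol, the farthest that the span runs from its median; no error of a continuum model is in that margin, only the spread of the shift; at 1.0 kcal/mol the margin is over half of the median's 1.6 kcal/mol: the rule says which way the barrier shifts rather than how far. Taking this step as the case, 3.9 kcal/mol plus 1.6 kcal/mol is 5.5 kcal/mol, and the calculation in the conductor-like model of toluene has 6.7 kcal/mol, so that 1.2 kcal/mol lies between the two, outside the margin; had nothing been added, 2.8 kcal/mol would lie between the two.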